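Start with the groups in the drawing `CC(=O)[N-:7]/[N+:5](C)=[N:1]/C.CC(C)[C:6]#[CH:3]>>CC(=O)[N:7]1[N:5](C)[N:1](C)[CH:3]=[C:6]1C(C)C`: an acetyl group sits on N7, a methyl group on N5, another methyl group on N1 and an isopropyl group on C6, while C3 carries a hydrogen. As drawn, from left to right, this step is a 1,3-dipolar cycloaddition of an azimine to an alkyne. The azimine `C/[N:1]=[N+:5](\C)[N-:7]C(C)=O` is an open chain of three nitrogens, N7, N5 and N1. N7, at one end of the chain, bears the formal negative charge and has the carbonyl carbon of the acetyl group right beside it. N5, in the middle, bears the formal positive charge and has a double bond to N1, the other end of the chain. The alkyne `[CH:3]#[C:6]C(C)C` is a terminal one: its triple bond runs between C3, the end carbon, and C6, the inner carbon, and the branching carbon of the isopropyl group stands on C6. Two bonds form in this step, N1-C3 and N7-C6, and each joins one end of the nitrogen chain to one alkyne carbon. This pairing puts the nitrogen with the methyl group on the carbon with the hydrogen, and the nitrogen with the acetyl group on the carbon with the isopropyl group. N1-N5 drops to a single bond. C3-C6 drops to a double bond. At the saddle point the reacting atoms form a ring of five. The product `CC(=O)N1C(C(C)C)=CN(C)N1C` holds a new five-membered ring of three nitrogens and two carbons, and it carries no formal charges. Gas phase, electronic energies, barriers from the separated molecules; the geometries come from B3LYP-D3(BJ)/def2-SVP. This step's barrier reads 3.9 kcal/mol at B3LYP-D3(BJ)/def2-SVP and 10.4 kcal/mol at ωB97M-V/def2-TZVP, a move by +6.5 kcal/mol. That move has a median of +6.0 kcal/mol in its class (255 steps computed alike) and runs from +3.8 kcal/mol to +7.3 kcal/mol in eight of ten: this step lies inside that span. In eight of ten or more of these steps the class's median, added to the barrier at B3LYP-D3(BJ)/def2-SVP, gave the barrier at ωB97M-V/def2-TZVP to within 2.2 kcal/mol: on a next step of the class computed alike allow for that much. Tried on this step: 9.9 kcal/mol expected, 10.4 kcal/mol found at ωB97M-V/def2-TZVP: off by 0.5 kcal/mol, inside the allowance.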